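Question: in `O=[N+]([O-])c1cccc(-[n:6]2[c:9](=O)[o:1][c:5](-c3ccccc3)[n:3]2)c1>>O=[C:9]=[O:1].O=[N+]([O-])c1cccc([N-:6][N+:3]#[C:5]c2ccccc2)c1`, what happens to C5-O1 and N6-C9, the two bonds that have to break, what becomes of the atoms they join, and what barrier does the step have? As drawn, from left to right, this step is a loss of carbon dioxide from a 1,3,4-oxadiazol-2(3H)-one to a nitrile imine.

The reactant is one molecule built on a five-membered ring. Going round that ring, N6 is bonded to C9, C9 to O1, O1 to C5, C5 to N3, and N3 to N6. The ring thus holds two carbons and three heteroatoms, with the two nitrogens adjacent. C9 carries a carbonyl oxygen outside the ring. C5 carries a phenyl ring and is joined to N3 by a double bond as drawn. N6 carries a second benzene ring, and that ring bears a nitro group meta to N6. O1 and N3 have ring bonds alone and carry no substituent.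

The two breaking bonds flank C9-O1. Cutting C5-O1 and N6-C9 opens the ring at two places and divides the one molecule into two. C9, O1 and the carbonyl oxygen leave as carbon dioxide, while N6, N3 and C5 remain a connected chain. Every pair of atoms bonded in the products is already bonded in the reactant, so no bond forms anew. C9-O1 rises to a double bond, and C9 now has a double bond to each oxygen. C5-N3 is drawn as a triple bond in the nitrile imine, where N3 bears a positive formal charge, N6 a negative one with the nitro-substituted ring, and C5 the phenyl ring. None of the bonds of the nitro group or of either benzene ring is among those that change.

In this class one molecule passes through the saddle point; level, geometries and harmonic frequencies: B3LYP-D3(BJ)/def2-SVP; an ideal gas, 298.15 K, 1 atm; barriers count from the reactant at its lowest located minimum. The Gibbs free energy of activation is the electronic barrier plus the changes in zero-point energy and thermal enthalpy, plus the entropy term, which is minus the temperature times the change in entropy. 52.4 kcal/mol in electronic energy, 47.3 kcal/mol in free energy: a correction of -5.1 kcal/mol. The entropy term alone comes to -2.6 kcal/mol: a single molecule keeps its translation and nearly all its rotation on the way to the saddle point. 83 reactions counted for the class: a median correction of -5.0 kcal/mol, four in five between -5.7 kcal/mol and -4.2 kcal/mol; here it lies inside that range. A margin of 0.8 kcal/mol around the electronic barrier less 5.0 kcal/mol took in at least four in five of these reactions: keep it for a further reaction. For this reaction the median correction gives 47.4 kcal/mol, the computed barrier 47.3 kcal/mol: a gap of 0.1 kcal/mol, inside the margin.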